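I start from the drawing: `CC(C)(C)/[CH:3]=[N+:1](/C)[O-:9].C[CH:8]=[CH2:6]>>CC(C)(C)[C@@H:3]1[N:1](C)[O:9][C@@H:8](C)[CH2:6]1`. C3 carries a tert-butyl group and one hydrogen. N1 carries a methyl group and the formal positive charge. O9 sits on N1 and carries the formal negative charge. On the alkene, C8 carries a methyl group and C6 is the methylene end. I pair the ends: C3-C6 forms and O9-C8 forms. That makes two new bonds. C3-N1 drops to a single bond, and C6-C8 drops to a single bond. The product ring has five members: C3, N1, O9, C8 and C6.

The step drawn here, read from left to right, is a 1,3-dipolar cycloaddition of a nitrone to an alkene.

The saddle point and the minima on both sides were optimised at B3LYP-D3(BJ)/def2-SVP, and every other level here is a single point on those geometries. At the transition state the reacting atoms form a ring of five atoms, and its shape is endo. Two questions are open. How high is the barrier? How far does that number differ from level to level?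

The setting, unless another is named: electronic energy, B3LYP-D3(BJ)/def2-SVP, the gas phase, with a barrier measured from the separated molecules.

I begin with the geometry's own level. The calculation gives a barrier that comes to 12.1 kcal/mol above the separated molecules, in electronic energy at B3LYP-D3(BJ)/def2-SVP in the gas phase. Now the single points, one functional after another, one basis set after another. The list opens with a barrier that comes to 13.6 kcal/mol above the separated molecules, in electronic energy at M06-2X/6-31G(d)//B3LYP-D3(BJ)/def2-SVP in the gas phase. The next basis set brings a barrier that comes to 16.2 kcal/mol above the separated molecules, in electronic energy at M06-2X/6-311+G(d,p)//B3LYP-D3(BJ)/def2-SVP in the gas phase. The third basis set brings a barrier that comes to 18.1 kcal/mol above the separated molecules, in electronic energy at M06-2X/def2-TZVP//B3LYP-D3(BJ)/def2-SVP in the gas phase. I turn to the other functional, which starts with a barrier that comes to 14.4 kcal/mol above the separated molecules, in electronic energy at ωB97X-D/def2-SVP//B3LYP-D3(BJ)/def2-SVP in the gas phase. Its second basis set brings a barrier that comes to 16.9 kcal/mol above the separated molecules, in electronic energy at ωB97X-D/6-311+G(d,p)//B3LYP-D3(BJ)/def2-SVP in the gas phase.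

Now the two ends of the step. What energy lies between them? I go back to the geometry's own level and write down a reaction energy that comes to -29.9 kcal/mol between the separate, relaxed molecules of the two sides, in electronic energy at B3LYP-D3(BJ)/def2-SVP in the gas phase. The single points, in the same order, open with a reaction energy that comes to -40.2 kcal/mol between the separate, relaxed molecules of the two sides, in electronic energy at M06-2X/6-31G(d)//B3LYP-D3(BJ)/def2-SVP in the gas phase. Next stands a reaction energy that comes to -35.1 kcal/mol between the separate, relaxed molecules of the two sides, in electronic energy at M06-2X/6-311+G(d,p)//B3LYP-D3(BJ)/def2-SVP in the gas phase. After that I have a reaction energy that comes to -33.1 kcal/mol between the separate, relaxed molecules of the two sides, in electronic energy at M06-2X/def2-TZVP//B3LYP-D3(BJ)/def2-SVP in the gas phase. The other functional starts with a reaction energy that comes to -37.0 kcal/mol between the separate, relaxed molecules of the two sides, in electronic energy at ωB97X-D/def2-SVP//B3LYP-D3(BJ)/def2-SVP in the gas phase. I close this list with a reaction energy that comes to -33.2 kcal/mol between the separate, relaxed molecules of the two sides, in electronic energy at ωB97X-D/6-311+G(d,p)//B3LYP-D3(BJ)/def2-SVP in the gas phase.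

One question remains. How far does each single point stand from the barrier at the geometry's own level? I keep the same order. To begin, in electronic energy in the gas phase, the change from B3LYP-D3(BJ)/def2-SVP to M06-2X/6-31G(d)//B3LYP-D3(BJ)/def2-SVP raises the barrier, counted from the separated molecules, by 1.5 kcal/mol. Next, in electronic energy in the gas phase, the change from B3LYP-D3(BJ)/def2-SVP to M06-2X/6-311+G(d,p)//B3LYP-D3(BJ)/def2-SVP raises the barrier, counted from the separated molecules, by 4.1 kcal/mol. Then in electronic energy in the gas phase, the change from B3LYP-D3(BJ)/def2-SVP to M06-2X/def2-TZVP//B3LYP-D3(BJ)/def2-SVP raises the barrier, counted from the separated molecules, by 6.0 kcal/mol. For the other functional, in electronic energy in the gas phase, the change from B3LYP-D3(BJ)/def2-SVP to ωB97X-D/def2-SVP//B3LYP-D3(BJ)/def2-SVP raises the barrier, counted from the separated molecules, by 2.3 kcal/mol. Finally, in electronic energy in the gas phase, the change from B3LYP-D3(BJ)/def2-SVP to ωB97X-D/6-311+G(d,p)//B3LYP-D3(BJ)/def2-SVP raises the barrier, counted from the separated molecules, by 4.8 kcal/mol.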